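Can you walk me through two computed reactions that share no molecule, starting from nothing but their structures?

Gladly, and we begin with the drawings themselves, the first reaction being `C/[N:12]=[N:2]/O.O[CH:10]=[O:3]>>C[N:12]1[N:2](O)[O:3][CH:10]1O` and the second reaction being `C[C:7](O)=[O:8].[H]/N=[CH:11]\C>>[H]/N=[C:11](\C)[C:7](C)(O)[OH:8]`. Read each drawing atom by atom: for every labelled atom, ask what it is bonded to on the left and what it is bonded to on the right.

Take the first reaction on its own to begin with. On its left stand a small nitrogen compound and formic acid. In the nitrogen compound a methyl group sits on N12, a hydroxy group sits on N2, and a double bond joins these two nitrogens. Formic acid has C10 at its centre, carrying a hydrogen, a hydroxy group and a double bond to O3. Now read across the arrow. Two new bonds appear: N12-C10 forms, and N2-O3 forms. In the same step N2-N12 drops to a single bond and C10-O3 drops to a single bond. The hydrogens stay where they are drawn: on the methyl group, on the oxygens of the hydroxy groups and on C10. At the end stands a ring of four atoms, and walking around it you meet N12, N2, O3 and C10 in that order. The methyl group sits on N12 and a hydroxy group on N2, exactly as on the left, while C10 carries its hydrogen and its hydroxy group as a ring atom. O3 began as the doubly bonded oxygen of the acid and ends as a ring oxygen, bonded to C10 and N2.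

All barriers here stand at ωB97M-V/def2-TZVP on geometries from B3LYP-D3(BJ)/def2-SVP in the gas phase; each barrier is counted from the separated molecules. Temperature 298.15 K; zero-point and thermal terms from a frequency calculation at B3LYP-D3(BJ)/def2-SVP. The first reaction's barrier in kcal/mol: electronic energy 76.3; with zero-point energy 77.6; enthalpy 76.5; free energy (harmonic, 1 atm) 89.7; free energy (low modes after Grimme, 1 M) 88.0.

Now to the second reaction, whose left side holds acetic acid and an imine. In acetic acid C7 carries a methyl group, a hydroxy group and a double bond to O8. In the imine C11 carries a methyl group, the hydrogen H11 and a double bond to a nitrogen, and that nitrogen bears a hydrogen of its own. The remaining hydrogens of this drawing sit on the two methyl groups and on the hydroxy group of the acid. Across the arrow, C7-C11 forms, a new carbon-carbon bond between the acid carbon and the imine carbon. O8-H11 forms as well, C11-H11 breaks, and C7-O8 drops to a single bond. Put in plain words, H11 leaves C11 and ends up on O8. The carbon-nitrogen double bond of the imine stands on both sides of the arrow, with its hydrogen on nitrogen and its methyl group on C11. On the right, C7 bears a methyl group, two hydroxy groups and the imine carbon, and the whole product is an open chain.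

From electronic energy to free energy, the second reaction's barrier in kcal/mol reads 77.9 (electronic energy), 75.3 (zero-point energy added), 75.0 (enthalpy), 87.0 (free energy, harmonic, 1 atm), 85.4 (free energy, low modes after Grimme, 1 M). At 298.15 K a move of the standard state from 1 atm to 1 M takes 1.9 kcal/mol (RT ln 24.46) off both free-energy barriers: two molecules become one saddle point in each reaction. The low modes' treatment after Grimme moves the first reaction's barrier by +0.2 and the second's by +0.3 kcal/mol in the last step, apart from the standard state.

Back to the drawings for a moment. Each reaction has a carboxylic acid on its left, and in each the carbon-oxygen double bond of that acid ends as a single bond. Each acid carbon takes on a new bond: to a nitrogen in the first reaction, to a carbon in the second reaction. The oxygen of that former double bond takes on a new bond too: to a nitrogen in the first reaction, to a hydrogen in the second reaction. In both reactions the reacting atoms form a ring of four atoms at the transition state, yet that ring survives into the drawn product of the first reaction alone. The other molecule brings a nitrogen-nitrogen double bond in the first reaction and a carbon-nitrogen double bond in the second reaction. Formic acid carries a hydrogen on its central carbon where acetic acid carries a methyl group.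

Put the two drawings next to each other, and in the second reaction a hydrogen is among the atoms whose bonds form or break, in the first reaction none is; both start from two molecules and end as one; the two are paired because their electronic barriers lie within 5.0 kcal/mol, their heavy atoms within three, they share no molecule and are not of one class. The second reaction's barrier is the higher by 1.6 kcal/mol in electronic energy and the lower by 2.6 kcal/mol in free energy (low modes after Grimme, 1 M): the two have changed places. Zero-point energy gives +3.9, the step to enthalpy -0.8, the step to free energy +1.2 and the last step -0.1 kcal/mol to the first reaction's barrier less the second's; a plus raises the first reaction's barrier against the second's. Of the four steps zero-point energy moves the gap most; among pairs of this kind (a hydrogen at the changing bonds in one reaction alone; both from two molecules to one) chosen as this one is, computed alike, in which one step leads at all, it is that step in 57 of every 100; the parts of zero-point energy and of the step to enthalpy have opposite signs. With zero-point energy the second reaction's barrier changes by -2.6 and the first reaction's by +1.3 kcal/mol: the lower step is the second reaction's.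

The bond C11-H11, which breaks in the drawing, sits on the imine carbon that also bears the methyl group and the double bond to nitrogen. The drawings show six bonds to hydrogen at the start of the first reaction and nine at the start of the second. The first reaction has six modes above 2,500 cm-1 in the two separate molecules and six at the saddle point; the second has nine and eight; in both the first count equals the number of bonds to hydrogen atoms; in the second reaction one bond to hydrogen breaks, C11-H11, and one such mode is missing at the saddle point; in the first reaction none breaks and none is missing. The modes above 2,500 cm-1 move the first reaction's barrier by +0.1 and the second's by -4.7 kcal/mol: the second reaction's part is the lower; all other modes together move the first's by +1.2 and the second's by +2.1 kcal/mol. The zero-point step is the lower where a hydrogen is among the atoms whose bonds form or break, as in 67 of 100 pairs of this kind; here every pair of the kind is counted, whichever step leads, and only the two zero-point steps are compared. The modes above 2,500 cm-1 are the stretches of the bonds to hydrogen; in the second reaction the hydrogen whose bond breaks has no such stretch at the saddle point, and that stretch's zero-point energy comes off the barrier; the modes above 2,500 cm-1 put 4.8 kcal/mol between the two zero-point steps, and all other modes together close 0.9 kcal/mol of that gap again.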